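`C/[CH:3]=[CH:7]/[CH:1]=[CH2:5].CO/[CH:9]=[CH:2]/C#N>>CO[C@H:9]1[CH2:5][CH:1]=[CH:7][C@H:3](C)[C@@H:2]1C#N`

`FC(F)(F)/[CH:3]=[CH:7]/[CH:1]=[CH2:5].CO/[CH:9]=[CH:2]/C#N>>CO[C@H:9]1[CH2:5][CH:1]=[CH:7][C@H:3](C(F)(F)F)[C@@H:2]1C#N`

As drawn, from left to right, either reaction is a Diels-Alder reaction.

In both the methyl member and the trifluoromethyl member the dienophile is the same molecule, an alkene with a methoxy group on C9 and a cyano group on C2. The diene backbone is shared too: four carbons in a row, C5, C1, C7, C3, with double bonds at C5-C1 and C7-C3 and a methylene end at C5. In both members, C5-C9 forms and C3-C2 forms, two new carbon-carbon bonds, and no bond breaks. C5-C1, C7-C3 and C9-C2 each drop to a single bond; C1-C7 rises to a double bond. The one change is the group on C3: a methyl group in the methyl member, a trifluoromethyl group in the trifluoromethyl member. C3 is a diene end and a reacting atom, and the group sits directly on it, on an atom that gains a bond. Each product is a cyclohexene, a six-membered carbon ring running C9, C5, C1, C7, C3, C2, with its ring double bond at C1-C7. The methoxy group stays on C9, the cyano group on C2 and the varied group on C3, and these three neighbouring ring carbons are stereocentres as drawn.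

Electronic energy and the gas phase hold for every barrier here; a gap is called only where it is larger than 1.0 kcal/mol; the two barriers have one kind of zero: the separated molecules; the energies at both levels rest on the geometries optimised at B3LYP-D3(BJ)/def2-SVP.

At B3LYP-D3(BJ)/def2-SVP the barrier is 20.4 kcal/mol for the methyl member and 20.6 kcal/mol for the trifluoromethyl member; at 0.2 kcal/mol apart the two are too close to call.

The methyl member comes to a barrier of 24.0 kcal/mol at B3LYP-D3(BJ)/def2-TZVP, the trifluoromethyl member to one of 25.9 kcal/mol: the two lie 1.9 kcal/mol apart, and the methyl member has the lower barrier.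

The methyl member's barrier moves by +3.6 kcal/mol from B3LYP-D3(BJ)/def2-SVP to B3LYP-D3(BJ)/def2-TZVP, the trifluoromethyl member's by +5.3 kcal/mol; the gap, the trifluoromethyl member's barrier less the methyl member's, goes from +0.2 kcal/mol to +1.9 kcal/mol: a move of 1.7 kcal/mol.

Over 3,505 counted pairs, made of 3,749 reactions of this class, a barrier's move has a median size of 4.1 kcal/mol, a gap's move one of 0.3 kcal/mol, and eight of ten gaps move by no more than 0.7 kcal/mol; among the 2,051 pairs with a called gap at B3LYP-D3(BJ)/def2-SVP the order is the same at B3LYP-D3(BJ)/def2-TZVP for 1,809, the other way round for 2 and too close to call for 240; the count holds this pair too.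

Turning to a further pair of the class, carry the gap over from B3LYP-D3(BJ)/def2-SVP to B3LYP-D3(BJ)/def2-TZVP unchanged and allow 0.7 kcal/mol, which covers eight cases of ten; against a gap's 0.3 kcal/mol, a barrier's own median move is 4.1 kcal/mol: twice as much or more; the 0.7 kcal/mol comes from the spread of the gaps' moves and holds nothing of the error of either level.

Worked on this pair: a move of 1.7 kcal/mol, beyond the 0.7 kcal/mol that eight of ten keep; too close to call at B3LYP-D3(BJ)/def2-SVP, the pair's order is called at B3LYP-D3(BJ)/def2-TZVP: the methyl member has the lower barrier.

How often such an estimate holds was counted on some computed cases of the class; for further cases it may hold less often.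

Each member's transition state is the endo one; the exo paths are not compared here.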